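`O=[C:9]1[O:2][C@H:8]2[CH:1]=[CH:10][C@:7]1(F)[C:6](c1ccco1)=[CH:3]2`

Two bonds have to break, C7-C9 and C8-O2, in the reaction `O=[C:9]1[O:2][C@H:8]2[CH:1]=[CH:10][C@:7]1(F)[C:6](c1ccco1)=[CH:3]2>>O=[C:9]=[O:2].F[c:7]1[cH:10][cH:1][cH:8][cH:3][c:6]1-c1ccco1`. As drawn, from left to right, this step is a retro-Diels-Alder loss of carbon dioxide from the bicyclic adduct of a 2-pyrone and an alkyne. The reactant `O=[C:9]1[O:2][C@H:8]2[CH:1]=[CH:10][C@:7]1(F)[C:6](c1ccco1)=[CH:3]2` is a bicyclic lactone with two bridgehead carbons, C7 and C8, joined by three bridges of two atoms each. One bridge is the ester unit: C9 carries the carbonyl oxygen and binds both C7 and O2, and O2 binds C8. The second bridge is the double bond between C10 and C1, with C10 on C7 and C1 on C8. The third bridge is the double bond between C6 and C3, with C6 on C7 and C3 on C8. C7 bears the fluorine and C8 bears a hydrogen. C6 bears a furyl group, attached through the ring carbon next to the furan oxygen, and C3, C10 and C1 each bear one hydrogen. Two molecules stand on the product side. One is carbon dioxide `O=[C:9]=[O:2]`, made of C9, O2 and the carbonyl oxygen; C9 binds its two oxygens alone, and O2-C9 rises to a double bond. The other is `F[c:7]1[cH:10][cH:1][cH:8][cH:3][c:6]1-c1ccco1`, a benzene ring with the fluorine on C7 and the furyl group on the neighbouring C6. No pair of atoms is newly joined on the product side. C7-C10, C7-C6, C1-C8 and C8-C3, drawn single in the reactant, gain double-bond character in the benzene ring. C10-C1 and C6-C3, drawn double in the reactant, are ring bonds of that same benzene ring. Each reaction energy is taken between the separate, relaxed molecules of the two sides; electronic energies in the gas phase are used throughout; the geometries come from B3LYP-D3(BJ)/def2-SVP and stay the same at both levels. At M06-2X/def2-TZVP this step's reaction energy is -49.7 kcal/mol; at ωB97M-V/def2-TZVP it is -47.1 kcal/mol: the reaction energy shifts by +2.6 kcal/mol. Over 367 counted steps of this class, the median shift is +2.7 kcal/mol, with eight of ten between +2.4 kcal/mol and +3.2 kcal/mol; this step is among those counted and lies inside that span. Given a further step of the class, add 2.7 kcal/mol to its reaction energy at M06-2X/def2-TZVP to estimate the one at ωB97M-V/def2-TZVP, allowing 0.5 kcal/mol (how far the span above reaches from its median); what the margin covers is the shift's spread among the counted steps, not the error of either level. Applied to this step, the rule turns -49.7 kcal/mol into -47.0 kcal/mol (plus 2.7 kcal/mol); at ωB97M-V/def2-TZVP the calculation gives -47.1 kcal/mol, 0.1 kcal/mol away, inside the margin.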